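`Cl[c:5]1o[cH:8][cH:1][cH:3]1.COC(=O)[C:6](F)=[CH2:2]`

What did the forecaster think on seeing these two structures? The forecaster thought that a five-membered ring with an oxygen in it, acting as the diene, would have to give up a special stabilization on the way to the bicyclic product. It reasoned that the barrier should for that reason stand above that of an ordinary cyclic diene. The forecaster also thought that the fluorine on C6 would add something to the barrier.

Before we go on, let me give the two molecules their names: partner A is `Cl[c:5]1[cH:3][cH:1][cH:8]o1`, which bears C1, C3, C5 and C8, and partner B is `[CH2:2]=[C:6](F)C(=O)OC`, which bears C2 and C6. Look at the drawing with me. C5 carries the chlorine and C8 carries a hydrogen, and both are joined to the ring oxygen. In the alkene, C6 carries the fluorine and the ester group, and C2 is a plain methylene end. Two bonds form, C5-C6 and C8-C2, and the six reacting atoms close a ring.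

Which of the two new bonds would be the tighter one at the saddle point? The forecaster reasoned that the ester group on C6 would make C2 the carbon that bonds most tightly. It thought that the chlorine and the ring oxygen would push density toward C8, so C8-C2 was expected to be the short bond. The forecaster argued that C5-C6 would join two substituted carbons with a weaker electronic match, and it expected that bond to stay long.

And where along the way would the saddle point lie? The forecaster reasoned that the loss of the ring's stabilization should shift it toward the product, but it thought that the long second bond would hold it back. Its guess was a central transition state.

Now you can turn to the computed structure, an endo arrangement with the ester carbonyl s-cis to the alkene's double bond and with a single imaginary frequency of 526i cm-1. Start with the bond between the two substituted carbons, where the optimised saddle point has a C5-C6 distance of 2.35 Å at the transition state. On that length, the forecast of 2.55 Å for C5-C6 was 0.20 Å too long. What about the methylene end? There the geometry shows a C8-C2 distance of 1.95 Å. The forecast of 2.12 Å for C8-C2 was 0.17 Å too long.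

How far have the bonds come by then? A word on conventions is needed here: charges are IAO charges and bond orders are Wiberg bond orders in the IAO basis, at B3LYP-D3(BJ)/def2-SVP. By that count, C5-C6 has covered 30% of the way to its product bond order at the transition state, and C8-C2 has covered 56% of the way to its product bond order. Averaging is done for you by the calculation as well: the two forming bonds have made 43% of their change in bond order on average. Regarding the place of the saddle point, the blind forecast that the transition state would be central holds: this is a central transition state.

You may also ask which way the electrons move between the two molecules. In the calculation, partner A has given up 0.15 e of charge at the transition state.

That leaves the height of the barrier, and you need to know what kind of energy is meant: what follows is electronic energy with zero-point energy at ωB97M-V/def2-TZVP on geometries from B3LYP-D3(BJ)/def2-SVP in the gas phase wherever nothing else is named, with each barrier counted from the separated molecules. What does bending each molecule cost? Here the electronic distortion energy of partner A at B3LYP-D3(BJ)/def2-SVP in the gas phase, 20.7 kcal/mol, is larger than that of partner B, 13.3 kcal/mol. Against this cost stands an electronic interaction energy of -18.7 kcal/mol between the two distorted partners at the transition state at B3LYP-D3(BJ)/def2-SVP in the gas phase.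

How high, then, is the climb? The saddle point comes out with a barrier of 20.6 kcal/mol in electronic energy with zero-point energy above the separated molecules at ωB97M-V/def2-TZVP//B3LYP-D3(BJ)/def2-SVP in the gas phase. Set beside this number, the blind forecast of 21.5 kcal/mol for the barrier in electronic energy with zero-point energy above the separated molecules at ωB97M-V/def2-TZVP//B3LYP-D3(BJ)/def2-SVP in the gas phase was 0.9 kcal/mol too high, which counts as a hit.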